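What happens when this azomethine ylide meets the alkyne that carries a pyridine ring, and how high is the barrier on the way?

Let us start with the drawing and read it slowly, because a good deal can be taken straight from it. Here is the reaction as drawn: `[CH2:7]=[NH+:2][CH2-:3].c1cncc([C:6]#[CH:1])c1>>c1cncc([C:6]2=[CH:1][CH2:7][NH:2][CH2:3]2)c1`. On the left, the three-atom partner has N2 in the middle, and N2 bears a hydrogen and a formal positive charge. C7 is a methylene end joined to N2 by a double bond. C3 is the other methylene end, joined to N2 by a single bond and carrying a formal negative charge. In the other partner, C6 and C1 are joined by a triple bond. C1 bears a hydrogen, and C6 bears the pyridine ring. On the right, the pyridine ring is still bonded to C6, and the product holds a new five-membered ring with one nitrogen in it.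

As drawn, from left to right, this step is a 1,3-dipolar cycloaddition of an azomethine ylide to an alkyne.

Comparing the two sides, you can see that two bonds form: C7-C1 and C3-C6. C7-N2 drops to a single bond, and the triple bond C1-C6 is drawn as a double bond in the product.

Now we need two conventions for the numbers. Please keep in mind that unless the sentence names something else, read every energy as electronic energy at B3LYP-D3(BJ)/def2-SVP in the gas phase and every barrier as measured from the complex of the two partners. Also, bond orders are Wiberg bond orders in the IAO basis and charges are IAO charges. With those in hand, we can follow the reaction from the reactant end. The path has a single stage.

Where does the transition state lie? The transition state lies at 20% of the stretch of the path in which the bonds change.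

How far have the two forming bonds changed at that point? At the transition state the two forming bonds stand, on average, at 16% of their change in bond order; under 40% counts as early and over 60% as late, so it is early; the per cent of the stretch measures something else, the place on the way.

How high is the transition state? The calculation gives a barrier of 2.1 kcal/mol at B3LYP-D3(BJ)/def2-SVP in the gas phase, in electronic energy, above the complex of the two partners. Beside it stands a barrier of 3.6 kcal/mol at ωB97M-V/def2-TZVP//B3LYP-D3(BJ)/def2-SVP in the gas phase, in electronic energy, above the complex of the two partners.

Turn now to C7-C1 and C3-C6, the two bonds in the new ring, where at 48% of the stretch of the path in which the bonds change, the electronic energy at B3LYP-D3(BJ)/def2-SVP in the gas phase is 6.7 kcal/mol below the complex of the two partners, with C7-C1 at 2.03 Å (bond order 0.61), C3-C6 at 2.35 Å (0.41).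

Stay with C7 and C3, the two methylene ends, and with their partners C1 and C6.

At 96% of that stretch the energy is -62.7 kcal/mol, with C7-C1 at 1.56 Å (bond order 0.98), C3-C6 at 1.67 Å (0.90). From the point at 96% of that stretch the energy has 16.4 kcal/mol yet to fall to the minimum at the product end of the path. The whole step carries a reaction energy of -79.1 kcal/mol at B3LYP-D3(BJ)/def2-SVP in the gas phase, in electronic energy, between the minima at the two ends of the path.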